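The forecaster saw the drawn reaction, the bonds that change, the level and the medium, and nothing of what the calculation returned: no energy, no length, no charge. The step as drawn is `Br[c:5]1o[cH:7][cH:4][cH:6]1.FC[CH:8]=[O:9]>>FC[C@H:8]1[C@H:7]2O[C@:5](Br)([CH:6]=[CH:4]2)[O:9]1`. As drawn, from left to right, this step is a hetero-Diels-Alder reaction of a diene with a heterodienophile. Partner A is `Br[c:5]1[cH:6][cH:4][cH:7]o1`, which bears C4, C5, C6 and C7, and partner B is `[O:9]=[CH:8]CF`, which bears C8 and O9.

Anyone can read a good deal off that drawing. Partner A has a five-membered ring in which the ring oxygen joins C5 and C7. Bromine sits on C5 and a hydrogen on C7, while C4 and C6 complete the ring. Partner B has a fluoromethyl group on its carbonyl carbon C8, and O9 is the carbonyl oxygen. Two bonds form, C7-C8 and C5-O9. In the product C4-C6 rises to a double bond, C7-C4 and C6-C5 each drop to a single bond, and C8-O9 drops to a single bond as well. Bromine stays on C5, which then carries both the ring oxygen and O9.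

From the drawing, the forecaster reasoned that partner A should be a reluctant diene because the step costs it the stability of its ring. It thought that partner B should be a weak heterodienophile. The forecaster expected the fluorine next to C8 to make that carbon somewhat more electrophilic and to help a little. The forecaster concluded that these effects and the price of uniting two molecules would set the barrier.

On the geometry, the forecaster reasoned that C7-C8 should be the shorter and more developed of the two contacts. It assumed that a carbon-oxygen contact would be short by nature, and that the gap in distance should stay moderate. The forecaster reasoned that the step would be about level or uphill overall, and that the transition state should therefore look like the product. That would make it a late transition state, with both bonds fairly well on their way.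

Now the calculation, beginning with a note on its energies: unless something else is named, an energy here is a free energy (low modes after Grimme, 1 M) at ωB97M-V/def2-TZVP on geometries from B3LYP-D3(BJ)/def2-SVP in the gas phase and a barrier is counted from the separated molecules. How high is the climb? The calculation gives a barrier of 34.6 kcal/mol at ωB97M-V/def2-TZVP//B3LYP-D3(BJ)/def2-SVP in the gas phase, in free energy (low modes after Grimme, 1 M), above the separated molecules. The blind forecast of 34.0 kcal/mol for the barrier in free energy (low modes after Grimme, 1 M) above the separated molecules at ωB97M-V/def2-TZVP//B3LYP-D3(BJ)/def2-SVP in the gas phase lies 0.6 kcal/mol under the calculated value and counts as a hit. Between the two sides of the drawn equation stands a reaction energy of 12.5 kcal/mol at ωB97M-V/def2-TZVP//B3LYP-D3(BJ)/def2-SVP in the gas phase, in free energy (low modes after Grimme, 1 M), between the separate, relaxed molecules of the two sides.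

Next comes the saddle point itself. It lies on the exo path, and the reacting atoms form a ring of six atoms there. At the carbon end the optimised structure has C7-C8 at 1.83 Å at the transition state, and the finished bond has C7-C8 at 1.57 Å at the product end of the path. The blind forecast of 2.05 Å for C7-C8 at the transition state is 0.22 Å longer than the calculated value. At the oxygen end the same structure has C5-O9 at 2.06 Å, and the finished bond has C5-O9 at 1.44 Å at the product end of the path. The blind forecast of 2.20 Å for C5-O9 at the transition state is 0.14 Å longer than the calculated value and counts as a hit.

Charges are IAO charges and bond orders are Wiberg bond orders in the IAO basis, at B3LYP-D3(BJ)/def2-SVP. Between the two molecules, the gap from the HOMO of partner B to the LUMO of partner A at B3LYP-D3(BJ)/def2-SVP, 7.4 eV, is larger than the gap from the HOMO of partner A to the LUMO of partner B at B3LYP-D3(BJ)/def2-SVP, 5.0 eV. On the movement of charge, partner A has given up 0.31 e of charge at the transition state, and partner B has taken up 0.31 e of charge at the transition state. The carbonyl carbon shows 0.25 e on C8 at the reactant end of the path and 0.12 e on C8 at the transition state. Its oxygen shows -0.37 e on O9 at the reactant end of the path and -0.50 e on O9 at the transition state.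

The new bonds stand at a C7-C8 bond order of 0.61 and a C5-O9 bond order of 0.33. Around the old ring the computed structure shows a C4-C6 bond order of 1.62, a C7-C4 bond order of 1.18 and a C6-C5 bond order of 1.22. The carbonyl of partner B has a C8-O9 bond order of 1.33.

How far have the new bonds come? C7-C8 has covered 64% of the way to its product bond order, and C5-O9 has covered 36% of the way to its product bond order. The two forming bonds have made 50% of their change in bond order on average, with a synchronicity of 0.72 at the transition state. Along the whole route, the path has a single stage. The blind forecast that the transition state would be late does not hold: the transition state is central.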